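Start with what a chemist gets from the drawing alone. The forecaster could see the structures, the bonds that change, the level and the medium it was asked about, and it saw no number from any calculation. The drawing is this: `C[C@@H:4]1[C:8](=O)[CH:7]=[C:1]1c1ccncc1>>C/[CH:4]=[C:1](/c1ccncc1)[CH:7]=[C:8]=O`. The step drawn here, read from left to right, is an electrocyclic ring opening of a cyclobutenone to a vinylketene.

The left side is a four-membered ring that carries a methyl group and a pyridine ring. Going round it atom by atom, C8 is the carbonyl carbon, C4 bears the methyl group, C1 bears the pyridine ring and C7 is the ring carbon with one hydrogen. C7 and C1 share the double bond of the ring, and C8 and C4 are joined by a single bond. On the right the four-membered ring is gone, and the pyridine ring comes through untouched. One bond breaks, and that bond is C8-C4. As drawn, C8-C7 rises to a double bond, C1-C4 rises to a double bond and C7-C1 drops to a single bond. C8 ends with double bonds to C7 and to oxygen, and that end of the chain is the ketene.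

The forecaster reasoned that the carbonyl on C8 would make this opening easier than that of a plain cyclobutene. It argued that the breaking bond could donate into the carbonyl as it stretched. The forecaster expected the forming ketene to give further help. The forecaster thought the pyridyl group on C1 would extend conjugation and steady the transition state. The methyl group on C4 was thought to be a weak donor that would trim the barrier slightly. The forecaster concluded that the barrier would sit below that of the plain ring, and it guessed a figure for that height. The forecaster assumed that the transition state would lie in the central region of the path. It also guessed a value for the stretched C8-C4 distance.

Now to the calculation, and to the question any chemist asks next, which is how high the climb is. For everything below, energies are given in free energy (harmonic, 1 M) at ωB97M-V/def2-TZVP//B3LYP-D3(BJ)/def2-SVP in the gas phase, unless something else is named, and a barrier is counted from the minimum at the reactant end of the path. The path out of the ring has a barrier in free energy (harmonic, 1 M) above the minimum at the reactant end of the path at ωB97M-V/def2-TZVP//B3LYP-D3(BJ)/def2-SVP in the gas phase that comes to 29.8 kcal/mol. The blind forecast of 27.0 kcal/mol for the barrier in free energy (harmonic, 1 M) above the minimum at the reactant end of the path at ωB97M-V/def2-TZVP//B3LYP-D3(BJ)/def2-SVP in the gas phase was 2.8 kcal/mol too low. Over the whole step, the computed path comes to a reaction energy of -1.5 kcal/mol in free energy (harmonic, 1 M) between the minima at the two ends of the path at ωB97M-V/def2-TZVP//B3LYP-D3(BJ)/def2-SVP in the gas phase. The saddle point on this path has a single imaginary frequency of 576i cm-1.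

What happens to the ring bond on the way there? The computed geometry starts from a C8-C4 distance of 1.57 Å at the reactant end of the path and reaches a C8-C4 distance of 2.10 Å at the transition state. The forecast of 2.12 Å for C8-C4 was 0.02 Å too long, which counts as a hit.

The next question is how the electrons are shared out along the way. Charges are IAO charges and bond orders are Wiberg bond orders in the IAO basis, at B3LYP-D3(BJ)/def2-SVP. The carbonyl carbon carries 0.37 e on C8 at the reactant end of the path and 0.40 e on C8 at the transition state. The methyl-bearing carbon carries -0.15 e on C4 at the reactant end of the path and -0.20 e on C4 at the transition state.

Then come the bonds themselves. The stretched ring bond shows a bond order of 0.41 for C8-C4. Around it the same structure shows a bond order of 1.35 for C8-C7, a bond order of 1.29 for C1-C4 and a bond order of 1.34 for C7-C1. C8-C4 has covered 58% of the way to its product bond order. Along the path the bonds change in one stage. As to where the saddle point sits on the path, the blind forecast that the transition state would be central holds: the saddle point is central.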